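`CC(=O)OCC/[C:2]([CH2:7]COC(C)=O)=[O+:1]/[O-:6]`

Student: In this carbonyl oxide, how does H7 get from C7 to O6, and how high is the barrier on the way?

Tutor: Let us start at the reactant end of the path and read the structures slowly. The reaction as drawn is `CC(=O)OCC/[C:2]([CH2:7]COC(C)=O)=[O+:1]/[O-:6]>>CC(=O)OCC/[C:2](=[CH:7]\COC(C)=O)[O:1][OH:6]`.

On the left, C2 carries a double bond to O1. O1 carries the positive formal charge, and O6, bonded to O1, carries the negative one. So C2, O1 and O6 form a chain with opposite charges on its two oxygens. Besides O1, C2 holds two carbon arms. Each arm is a two-carbon chain that ends in an ester group, and C7 is the carbon of one arm bonded directly to C2. C7 bears two hydrogens, and H7 is the one that moves.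

As drawn, from left to right, this step is a 1,4-shift of a hydrogen from the syn alkyl group of a carbonyl oxide to its end oxygen.

Now compare the right side with the left. The former H7 now sits on O6, so H7-C7 breaks and H7-O6 forms. The formal charges are gone from the drawing, and O1 and O6 stay bonded to each other. C2-O1 drops to a single bond, and C7-C2 rises to a double bond. So one hydrogen moves, and the double bond at C2 moves from O1 over to C7. The two ester groups are drawn alike on both sides.

To follow this along the path, two conventions come next. What follows is electronic energy at B3LYP-D3(BJ)/def2-SVP in the gas phase wherever nothing else is named, with each barrier counted from the minimum at the reactant end of the path. Bond orders are Wiberg bond orders in the IAO basis.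

Watch H7 and its two neighbours, C7 and O6. In the calculation, at 23% of the stretch of the path in which the bonds change the electronic energy at B3LYP-D3(BJ)/def2-SVP in the gas phase is 8.7 kcal/mol above the minimum at the reactant end of the path, with H7-O6 at 1.65 Å (bond order 0.14), H7-C7 at 1.16 Å (0.75).

H7 remains the atom to follow. Where does the transition state lie? The transition state comes at 44% of the stretch of the path in which the bonds change. How far have the bond changes come there? Judged by how far the bond changes have come at the transition state, 44% on average (under 40% early, over 60% late), the transition state is central; the per cent of the stretch says where it lies on the way, which is another measure. And how high is the saddle point? The calculation finds a 14.1 kcal/mol barrier in electronic energy above the minimum at the reactant end of the path at B3LYP-D3(BJ)/def2-SVP in the gas phase. Beside it stands a 14.5 kcal/mol barrier in electronic energy above the minimum at the reactant end of the path at ωB97M-V/def2-TZVP//B3LYP-D3(BJ)/def2-SVP in the gas phase. The path has a single stage.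

On the other side of the saddle point, H7 is again the atom to look at, with O6 and C7: at 95% of the stretch of the path in which the bonds change the electronic energy at B3LYP-D3(BJ)/def2-SVP in the gas phase is 4.9 kcal/mol below the minimum at the reactant end of the path, with H7-O6 at 0.99 Å (bond order 0.76), H7-C7 at 1.83 Å (0.08).

At 95% of that stretch the path is not yet at its end: the energy there lies 17.9 kcal/mol above the minimum at the product end of the path. The step has a reaction energy of -22.8 kcal/mol in electronic energy between the minima at the two ends of the path at B3LYP-D3(BJ)/def2-SVP in the gas phase.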